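Which bonds break when this ring opens, and what stands on each side of the step?

Let us begin with the groups on the reacting atoms in `C[n:1]1[n:7][n:5][c:9](-c2ccc(C(F)(F)F)o2)[n:3]1>>C[N-:1][N+:3]#[C:9]c1ccc(C(F)(F)F)o1.[N:7]#[N:5]`: a methyl group stands on N1, and a furan ring stands on C9, joined through a furan carbon next to the furan oxygen.

The step drawn here, read from left to right, is a loss of dinitrogen from a 2-substituted tetrazole to a nitrile imine.

Now take the drawing slowly. The reactant, `C[n:1]1[n:7][n:5][c:9](-c2ccc(C(F)(F)F)o2)[n:3]1`, is a single molecule with a five-membered ring of four nitrogens and one carbon, linked in the order N1, N7, N5, C9, N3 and back to N1. N7 and N5 carry no substituent, and neither does N3. The furan ring bears a trifluoromethyl group on its other carbon next to the oxygen.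

Two ring bonds break: C9-N5 and N1-N7. Those two breaks cut out the neighbouring pair N7 and N5 as a molecule of its own, dinitrogen, `[N:7]#[N:5]`, drawn with a triple bond between N7 and N5.

The atoms N1, N3 and C9 make up the open chain of the second product, `C[N-:1][N+:3]#[C:9]c1ccc(C(F)(F)F)o1`. N3 is its middle atom, bonded to both N1 and C9. N1 has two neighbours, the methyl carbon and N3, and carries a formal negative charge. N3 carries a formal positive charge, and its bond to C9 is drawn as a triple bond. C9 has two neighbours, N3 and the furan carbon.

The product side has no bond between atoms that were unconnected in the reactant.

All energies are electronic energies in the gas phase; a reaction energy is the difference between the separate, relaxed molecules of the two sides; both levels are run on one set of geometries, from B3LYP-D3(BJ)/def2-SVP.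

This step's reaction energy is 22.7 kcal/mol at M06-2X/def2-TZVP and 25.7 kcal/mol at ωB97M-V/def2-TZVP, a shift of +3.0 kcal/mol.

Over 274 counted steps of this class, the shift has a median of +3.6 kcal/mol, eight of ten from +3.0 kcal/mol to +5.4 kcal/mol; this step, one of those counted, lies at the lower end of that span.

For a further step in this class, the reaction energy at ωB97M-V/def2-TZVP is estimated as the one at M06-2X/def2-TZVP plus 3.6 kcal/mol, with a margin of 1.8 kcal/mol, that span's farthest reach from its median; the margin is on the shift between the two levels alone, not on how accurate either level is.

This step by the rule: 22.7 kcal/mol plus 3.6 kcal/mol comes to 26.3 kcal/mol; the value computed at ωB97M-V/def2-TZVP is 25.7 kcal/mol, a gap of 0.6 kcal/mol, inside the margin.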